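`C/[N:8]=[N+:9](\C)[N-:4]c1ccc(F)cc1.C[C:5]#[CH:3]>>C[N:8]1[N:9](C)[N:4](c2ccc(F)cc2)[CH:3]=[C:5]1C`

`C/[N:8]=[N+:9](\C)[N-:4]c1ccc(F)cc1.FC(F)(F)[C:5]#[CH:3]>>C[N:8]1[N:9](C)[N:4](c2ccc(F)cc2)[CH:3]=[C:5]1C(F)(F)F`

The two reactions shown share their class: either one, taken from left to right as drawn, is a 1,3-dipolar cycloaddition of an azimine to an alkyne.

The single change between the two structures is the group on C5: a methyl group in the methyl member, a trifluoromethyl group in the trifluoromethyl member. Everything else is drawn alike in the two reactions. The left-hand side holds two separate molecules. One is the azimine, an open chain of three nitrogens, N8, N9 and N4. N8 carries a methyl group and is double-bonded to N9; N9 carries a methyl group and the formal plus charge; N4 carries the formal minus charge and a phenyl ring with fluorine at the position opposite N4. The other molecule is the alkyne, with a triple bond between C5 and the terminal carbon C3, which bears a hydrogen. The right-hand side holds one molecule, a five-membered ring of N8, N9, N4, C3 and C5, and it carries no formal charges. It has two bonds that the left-hand side lacks: N8-C5 and N4-C3. No bond breaks. N8-N9 drops to a single bond, and C5-C3 is a double bond on the right-hand side. The changed group sits directly on C5, an atom whose bonds change, on each side: on the left at one end of the triple bond, on the right on the ring carbon joined to N8 and C3.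

The same structures, those optimised at B3LYP-D3(BJ)/def2-SVP, are used at both levels; lower means further towards the negative; at 1.0 kcal/mol or less apart, two reaction energies are too close to call; for both members the reaction energy is taken between the separate, relaxed molecules of the two sides, right-hand side less left-hand side; neither the kind of energy nor the medium changes: each number is an electronic reaction energy in the gas phase.

The reaction energies at B3LYP/def2-SVP are -46.4 kcal/mol (the methyl member) and -54.3 kcal/mol (the trifluoromethyl member): a difference of 7.9 kcal/mol, and the trifluoromethyl member lies lower.

At B3LYP-D3(BJ)/def2-SVP the reaction energy of the methyl member is -54.3 kcal/mol and that of the trifluoromethyl member -62.3 kcal/mol; the difference comes to 8.0 kcal/mol, and the lower value belongs to the trifluoromethyl member.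

The trifluoromethyl member's reaction energy less the methyl member's equals the energy of an exchange on paper, in which the trifluoromethyl member's reaction runs forwards and the methyl member's backwards.

Between B3LYP/def2-SVP and B3LYP-D3(BJ)/def2-SVP the shifts in reaction energy are -7.9 kcal/mol for the methyl member, -8.0 kcal/mol for the trifluoromethyl member; the difference between the two changes by 0.1 kcal/mol, from -7.9 kcal/mol to -8.0 kcal/mol.

For this class the count runs over 570 pairs, which draw on 377 reactions: 0.4 kcal/mol is the median size of a difference's change, 8.0 kcal/mol that of a reaction energy's shift; in eight pairs out of ten the change is 0.9 kcal/mol or less; a lower member can be named at B3LYP/def2-SVP in 460 pairs: at B3LYP-D3(BJ)/def2-SVP the same member is lower in 424, the other in none, and the call is too close in 36; this pair is part of that count.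

For one more pair from the class, estimate the difference at B3LYP-D3(BJ)/def2-SVP by the one at B3LYP/def2-SVP; eight times out of ten the two lie within 0.9 kcal/mol; in 424 of the 460 ranked pairs the lower member stays the same; single reaction energies are shifted at least twice as much, 8.0 kcal/mol against 0.4 kcal/mol in the median; agreement between the two settings is counted; the accuracy of either level is a separate matter.

Held against that rule, this pair's difference changes by 0.1 kcal/mol, within the rule's 0.9 kcal/mol; the ranking is the same both times: the trifluoromethyl member lies lower at B3LYP/def2-SVP and at B3LYP-D3(BJ)/def2-SVP.

How often such an estimate holds was counted on some computed cases of the class; for further cases it may hold less often.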